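A: The drawing is `C[Si](C)(C)C[C@@H:5]1[CH:1]=[CH:2][CH2:7][O:4][S@:9]1=O>>C[Si](C)(C)C/[CH:5]=[CH:1]\[CH:2]=[CH2:7].O=[S:9]=[O:4]`. The forecaster thought that the six-membered ring would open at two bonds and release sulfur dioxide.

B: Read me the drawing itself, before any argument. What is bonded to what?

A: The step drawn here, read from left to right, is a retro-hetero-Diels-Alder loss of sulfur dioxide from a sultine to a diene. Going round the ring one meets C5, C1, C2, C7, O4 and S9, six atoms, with a double bond between C1 and C2. C5 bears the trimethylsilylmethyl group, and S9 bears a second oxygen atom. C5-S9 and C7-O4 break. C5-C1 and C2-C7 each rise to a double bond, C1-C2 drops to a single bond, and O4-S9 rises to a double bond in the departing sulfur dioxide.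

B: How did the forecaster weigh the two breaking bonds against each other?

A: The forecaster judged the carbon-sulfur bond to be long and weak from the start. It reasoned that the silicon atom one carbon removed from C5 should ease that cleavage. The forecaster expected C5-S9 to stretch farthest at the saddle point, and it expected C7-O4 to stretch clearly less.

B: And the height of the barrier, from the structures alone?

A: The forecaster reasoned that sulfur dioxide should be an excellent leaving fragment. It expected the conjugated diene to help as well, and it thought that the silicon group should again ease the carbon-sulfur cleavage. Those three arguments would set its estimate of the barrier.

B: What look did it give the saddle point?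

A: The forecaster pictured both bonds clearly stretched with neither of them gone. It concluded that the transition state should sit midway between the two ends.

B: Now the calculation. Take the carbon-sulfur bond: where does it stand?

A: The optimised structures have C5-S9 at 1.87 Å at the reactant end of the path and C5-S9 at 2.33 Å at the transition state. The forecast of 2.55 Å for C5-S9 came out 0.22 Å too long.

B: And the carbon-oxygen bond on the other side of the ring?

A: Here the calculation has C7-O4 at 1.43 Å at the reactant end of the path and C7-O4 at 1.91 Å at the transition state. The forecast of 2.05 Å for C7-O4 came out 0.14 Å too long, which counts as a hit.

B: So to the energy. What convention do we use?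

A: Energies are given in electronic energy at ωB97M-V/def2-TZVP//B3LYP-D3(BJ)/def2-SVP in the gas phase, unless something else is named, and a barrier is counted from the minimum at the reactant end of the path.

B: Then how high is the saddle point?

A: In the calculation, the barrier in electronic energy above the minimum at the reactant end of the path in the gas phase, always with the saddle point and the minima on both sides as optimised at B3LYP-D3(BJ)/def2-SVP, comes to 23.1 kcal/mol at B3LYP-D3(BJ)/def2-SVP, 24.5 kcal/mol at PBE0-D3(BJ)/def2-TZVP, 28.5 kcal/mol at ωB97X-D/6-311+G(d,p), 27.1 kcal/mol at ωB97X-D/def2-TZVP and 28.5 kcal/mol at ωB97M-V/def2-TZVP. The blind forecast of 21.0 kcal/mol for the barrier in electronic energy above the minimum at the reactant end of the path at ωB97M-V/def2-TZVP//B3LYP-D3(BJ)/def2-SVP in the gas phase came out 7.5 kcal/mol too low.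

B: What lies between the two ends of the path, and does a continuum medium change the climb?

A: For the whole step the calculation finds a 5.7 kcal/mol reaction energy in electronic energy between the minima at the two ends of the path at ωB97M-V/def2-TZVP//B3LYP-D3(BJ)/def2-SVP in the gas phase. Going from the gas phase to the SMD (solvation model based on density) continuum model of toluene at B3LYP-D3(BJ)/def2-SVP, in electronic energy, moves the barrier, counted from the reactant at its lowest located minimum, by 0.1 kcal/mol, which counts as about the same. Going from the gas phase to the SMD (solvation model based on density) continuum model of acetonitrile at B3LYP-D3(BJ)/def2-SVP, in electronic energy, moves the barrier, counted from the reactant at its lowest located minimum, by 0.2 kcal/mol, which counts as about the same.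

B: Back to the saddle point. How far have the changing bonds come?

A: The charges are IAO charges and the bond orders are of Wiberg's kind, in the IAO basis, at B3LYP-D3(BJ)/def2-SVP. The breaking bonds stand at C5-S9 with a bond order of 0.38 at the transition state and C7-O4 with a bond order of 0.45. Around the ring the optimised structure has C5-C1 with a bond order of 1.32, C2-C7 with a bond order of 1.37 and C1-C2 with a bond order of 1.49. The leaving fragment has O4-S9 with a bond order of 1.08.

B: What do the atoms of that fragment carry?

A: The calculation has -0.56 e on O4 at the reactant end of the path and -0.67 e on O4 at the transition state. The sulfur atom has 1.22 e on S9 at the reactant end of the path and 1.23 e on S9 at the transition state.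

B: And the progress of the two breaking bonds, put as a share of the way?

A: C5-S9 has covered 56% of the way to its product bond order, and C7-O4 has covered 53% of the way to its product bond order. The two breaking bonds have made 54% of their change in bond order on average. At the transition state, C5-S9 and C7-O4 are about equally far along. The two bonds have stretched more nearly equally than the forecaster expected. The saddle point has a synchronicity of 0.97 at the transition state. The path runs in one stage. The blind forecast that the transition state would be central holds: the saddle point is central. The transition state computed for this step is the endo one.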